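Two bonds have to be broken in `O=[C:9]1[CH2:3][C@@:2](c2cccc(Cl)c2)(C(F)(F)F)[O:1]1>>O=[C:9]=[CH2:3].FC(F)(F)[C:2](c1cccc(Cl)c1)=[O:1]`, C3-C2 and O1-C9, and no new connection between atoms is made; C3-C9 rises to a double bond, and C2-O1 rises to a double bond. As drawn, from left to right, this step is a [2+2] cycloreversion of a beta-lactone to a ketene and a carbonyl compound. The reactant `O=[C:9]1[CH2:3][C@@:2](c2cccc(Cl)c2)(C(F)(F)F)[O:1]1` contains a four-membered ring of C2, C3, C9 and O1, and each of its four ring bonds is on that list of changes. C9 is the carbonyl carbon of the lactone: it bears a doubly bonded oxygen outside the ring, and this carbon-oxygen bond stays as drawn throughout. C3 is a methylene carbon with two hydrogens, joined to C9 and C2. O1 is the ring oxygen, bridging C2 and C9. C2 carries no hydrogen: besides O1 and C3 it bears a trifluoromethyl group and a phenyl ring with a chlorine at a meta position. These four different groups make C2 the one stereocentre of the reactant. The trifluoromethyl group and the chlorophenyl ring appear unchanged on the product side, and no hydrogen changes its carbon. The ring gives way to two separate molecules. In the ketene `[CH2:3]=[C:9]=O`, C9 bears its original oxygen and a double bond to C3, and C3 bears its two hydrogens. In the carbonyl compound `[O:1]=[C:2](c1cccc(Cl)c1)C(F)(F)F`, C2 bears O1 as a carbonyl oxygen, flanked by the trifluoromethyl group and the chlorophenyl ring, and it is a stereocentre no longer. Counted from the reactant at its lowest located minimum: electronic energies, gas phase, geometries from B3LYP-D3(BJ)/def2-SVP throughout. The barrier of this step: 57.7 kcal/mol at M06-2X/def2-TZVP; 58.2 kcal/mol at ωB97M-V/def2-TZVP; the move, +0.5 kcal/mol. For that change the class's median is +0.7 kcal/mol over 161 steps computed alike; eight of ten lie between +0.1 kcal/mol and +1.6 kcal/mol; this step lies inside that span. The barrier at M06-2X/def2-TZVP with the class's median added came within 0.9 kcal/mol of the barrier at ωB97M-V/def2-TZVP in eight of ten or more of these steps: allow for as much on a next step of the class. For this step the sum is 58.4 kcal/mol and the barrier at ωB97M-V/def2-TZVP 58.2 kcal/mol: 0.2 kcal/mol apart, within the allowance.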